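Let us begin at the reactant end of the path, where you have two separate molecules on the board and every bond stands as drawn. Here is the step: `Fc1ccc([C:3]#[N+:2][O-:5])cc1.CC[C:9]#[CH:1]>>CC[c:9]1[c:3](-c2ccc(F)cc2)[n:2][o:5][cH:1]1`

The step drawn here, read from left to right, is a 1,3-dipolar cycloaddition of a nitrile oxide to an alkyne.

Read the left-hand molecule with me. C3 carries the fluorinated benzene ring and is joined to N2 by a triple bond. N2 holds a formal positive charge and is bonded to O5, which holds a formal negative charge. That gives you a chain of three atoms, with C3 and O5 as its ends. Now the right-hand molecule. C9 and C1 share a triple bond; C9 bears the ethyl group, and C1 is the terminal carbon with its one hydrogen.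

Look across the arrow. Two bonds form, C3-C9 and O5-C1, so the ends of the chain join the ends of the triple bond. C3, N2, O5, C1 and C9 now make a ring of five atoms, with the fluorinated benzene ring on C3, the ethyl group on C9 and the hydrogen on C1. C3-N2 and C9-C1 are triple bonds on the left of the arrow and ring bonds on the right.

You need two conventions for what comes next.

Unless something else is named, an energy here is an electronic energy at B3LYP-D3(BJ)/def2-SVP in the gas phase and a barrier is counted from the complex of the two partners.

The bond orders are of Wiberg's kind, in the IAO basis.

Now take the atoms that must become bonded, C3 with C9 and O5 with C1, and read off where they stand.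

The point at 2% of the stretch of the path in which the bonds change has an electronic energy at B3LYP-D3(BJ)/def2-SVP in the gas phase of 12.7 kcal/mol above the complex of the two partners, with 2.53 Å for C3-C9 (bond order 0.07), 2.49 Å for O5-C1 (0.07).

Where does the transition state lie? The transition state lies at 26% of the stretch of the path in which the bonds change.

How high is it? The calculation gives a barrier of 17.7 kcal/mol in electronic energy above the complex of the two partners at B3LYP-D3(BJ)/def2-SVP in the gas phase. Beside it stands a barrier of 20.2 kcal/mol in electronic energy above the complex of the two partners at ωB97M-V/def2-TZVP//B3LYP-D3(BJ)/def2-SVP in the gas phase.

And what do C3-C9 and O5-C1 look like at that saddle point? The point at 26% of the stretch of the path in which the bonds change has an electronic energy at B3LYP-D3(BJ)/def2-SVP in the gas phase of 17.7 kcal/mol above the complex of the two partners, with 2.23 Å for C3-C9 (bond order 0.26), 2.27 Å for O5-C1 (0.22).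

How far have the two forming bonds come there? The two forming bonds have made 20% of their change in bond order at the transition state, on average: by that measure (under 40% early, over 60% late) it is early; where it lies on the way, in per cent of the stretch, is another measure.

Now stay with C3 and C9, and with O5 and C1, on the product side of the transition state.

The point at 96% of the stretch of the path in which the bonds change has an electronic energy at B3LYP-D3(BJ)/def2-SVP in the gas phase of 54.4 kcal/mol below the complex of the two partners, with 1.51 Å for C3-C9 (bond order 1.13), 1.49 Å for O5-C1 (1.03).

The point at 96% of that stretch is not the path's end: its energy stands 18.5 kcal/mol above the minimum at the product end of the path. The calculation finds a reaction energy that comes to -72.9 kcal/mol in electronic energy between the minima at the two ends of the path at B3LYP-D3(BJ)/def2-SVP in the gas phase.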